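`COC(=O)[C:8]1=[C:5](C)[CH2:6][S@@:1](=O)[O:2][CH2:4]1>>COC(=O)[C:8]([C:5](C)=[CH2:6])=[CH2:4].O=[S:1]=[O:2]`

`C[C:5]1=[C:8](c2cccc(C(F)(F)F)c2)[CH2:4][O:2][S@:1](=O)[CH2:6]1>>C[C:5]([C:8](c1cccc(C(F)(F)F)c1)=[CH2:4])=[CH2:6].O=[S:1]=[O:2]`

The two reactions drawn here belong to one class: read from left to right, each is a retro-hetero-Diels-Alder loss of sulfur dioxide from a sultine to a diene.

What stays the same in the methoxycarbonyl member and the 3-(trifluoromethyl)phenyl member is the ring and what happens to it. Each starts from a ring of six atoms: S1, O2, C4, C8, C5 and C6 going around. S1 carries a second oxygen outside the ring, C4 and C6 are methylene carbons, and C8 and C5 are joined by the ring double bond. C5 carries a methyl group in both molecules. Two bonds break, C6-S1 and C4-O2, and the ring opens at those two points. The sulfur leaves with both its oxygens. C5-C8 drops to a single bond, C6-C5 rises to a double bond, C8-C4 rises to a double bond and O2-S1 rises to a double bond. The products are sulfur dioxide, the same in both, and a diene with the carbon chain C4, C8, C5, C6. The one group that is changed stands on C8: a methoxycarbonyl group, bonded through its carbonyl carbon, in the methoxycarbonyl member, and a 3-(trifluoromethyl)phenyl group, bonded through a ring carbon, in the 3-(trifluoromethyl)phenyl member. C8 is the end of neither breaking bond. It sits directly next to C4, which loses O2, and it keeps its group in the diene.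

Two barriers that lie 1.0 kcal/mol or less apart count as too close to call; the two barriers have the same kind of zero: the reactant at its lowest located minimum; each structure is the one optimised at B3LYP-D3(BJ)/def2-SVP, whatever the level of its energy; the barriers are given in electronic energy, in the gas phase. At B3LYP-D3(BJ)/def2-SVP the barrier is 17.4 kcal/mol for the methoxycarbonyl member and 17.7 kcal/mol for the 3-(trifluoromethyl)phenyl member; with 0.3 kcal/mol between the two, the barriers are too close to call. At ωB97M-V/def2-TZVP one finds a barrier of 20.9 kcal/mol for the methoxycarbonyl member and of 22.7 kcal/mol for the 3-(trifluoromethyl)phenyl member; the methoxycarbonyl member's is the lower by 1.8 kcal/mol. The barriers move by +3.5 kcal/mol for the methoxycarbonyl member and by +5.0 kcal/mol for the 3-(trifluoromethyl)phenyl member between B3LYP-D3(BJ)/def2-SVP and ωB97M-V/def2-TZVP; the gap between the two, counted as the 3-(trifluoromethyl)phenyl member's barrier less the methoxycarbonyl member's, changes from +0.3 kcal/mol to +1.8 kcal/mol, by 1.5 kcal/mol. Taking the counted pairs of the class together, 289 pairs of 249 reactions, by size, the median move is 5.3 kcal/mol for a barrier and 0.4 kcal/mol for a gap, and eight gaps of ten move by 1.5 kcal/mol or less; 148 of the pairs have a gap that is called at B3LYP-D3(BJ)/def2-SVP: at ωB97M-V/def2-TZVP the order is kept in 118 of these, turned round in 1 and too close to call in 29; the count takes in this pair too. If a further pair of this class is in question, take the gap at B3LYP-D3(BJ)/def2-SVP as the estimate of the gap at ωB97M-V/def2-TZVP, usually to within 1.5 kcal/mol; against a gap's 0.4 kcal/mol, a barrier's own median move is 5.3 kcal/mol: twice as much or more; none of these numbers says how accurate either level is. Here the gap moves by 1.5 kcal/mol, which is within the allowance of 1.5 kcal/mol; and an order that cannot be called at B3LYP-D3(BJ)/def2-SVP is called at ωB97M-V/def2-TZVP: the lower barrier is the methoxycarbonyl member's.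

How often such an estimate holds was counted on some computed cases of the class; for further cases it may hold less often.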